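`CO[CH:7]1[CH2:3][N:8](C)[CH2:5]1`

The ring of atoms in which the bonds change runs C7, C3, N8, C5 and back to C7, and the whole reaction is `CO[CH:7]1[CH2:3][N:8](C)[CH2:5]1>>CO[CH:7]=[CH2:5].C[N:8]=[CH2:3]`. What changes in this step is this: a carbon-carbon bond breaks, a carbon-nitrogen bond breaks, a carbon-carbon single bond becomes a double bond and a carbon-nitrogen single bond becomes a double bond; the class of this step holds steps that start from one molecule, taken from two public data sets and computed anew, that share one pattern of such changes with it. The class takes in which changing bonds share an atom and leaves out all else in a structure; in size the members go up to 9 non-hydrogen atoms. The reactant `CO[CH:7]1[CH2:3][N:8](C)[CH2:5]1` is an azetidine: a saturated four-membered ring of three carbons and one nitrogen. N8 carries a methyl group and stands between the two methylene carbons, C3 and C5. C7, the ring carbon with no bond to N8, carries a methoxy group and one hydrogen. The bonds that break are C7-C3 and N8-C5, which share no atom, so the ring comes apart into two fragments: C7 with C5, and C3 with N8. The other two ring bonds are the ones that change order: C7-C5 rises to a double bond, and C3-N8 rises to a double bond. Two molecules come out. One is `[CH2:5]=[CH:7]OC`, methyl vinyl ether, in which C7 bears the methoxy group and one hydrogen and C5 is a methylene end. The other is `[CH2:3]=[N:8]C`, an imine, in which C3 is a methylene end and N8 bears the methyl group. Measured from the minimum at the reactant end of the path, the two barriers share one level, B3LYP-D3(BJ)/def2-SVP in the gas phase, which also gave geometries and harmonic frequencies; in this class one molecule passes through the saddle point. The energy that vibrations keep at absolute zero, the zero-point energy, differs between starting point and saddle point: that difference is added to the electronic barrier. -3.8 kcal/mol: that is the correction of this step, whose barrier is 88.7 kcal/mol in electronic energy and 84.9 kcal/mol with zero-point energy. 77 steps counted for the class: a median correction of -3.1 kcal/mol, four in five between -3.9 kcal/mol and -1.9 kcal/mol; this step's correction lies inside that range. On a further step of the class take 3.1 kcal/mol off the electronic barrier and keep a margin of 1.2 kcal/mol: that held in at least four of five counted steps. For this step the median correction gives 85.6 kcal/mol, the computed barrier 84.9 kcal/mol: a gap of 0.7 kcal/mol, inside the margin.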